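Groups on the reacting atoms come first, read straight off `COc1ccc([C:9]#[N+:8][CH2-:1])cc1.CO[CH:7]=[CH2:6]>>COc1ccc([C:9]2=[N:8][CH2:1][CH2:6][C@@H:7]2OC)cc1`. C9 carries an aryl ring with a methoxy group para to it, and C7 carries a methoxy group and one hydrogen. C1 and C6 are plain methylene ends, two hydrogens each, no substituent. The left-hand molecule is an ylide: a chain of three atoms, C9, N8 and C1, drawn with a triple bond on the aryl side of N8, a positive charge on N8 and a negative charge on C1. The right-hand molecule is methyl vinyl ether, a simple alkene with its double bond between C7 and C6 and the ether oxygen on C7. Now the changes. C9-C7 forms, joining the aryl-bearing carbon to the methoxy-bearing carbon, and C1-C6 forms, joining the two methylene ends, while C7-C6 drops to a single bond. The product is a five-membered ring with one nitrogen in it. Note for later: C9 now bears the aryl ring and a double bond to nitrogen, and the formal charges are gone. C7 is now a stereocentre, bonded to C9, C6, its methoxy group and its hydrogen.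

Of this reaction's class 36 reactions are computed by us and summarised on a card (the numbers of one class's reactions, counted together); each is, as drawn, a 1,3-dipolar cycloaddition of a nitrile ylide to an alkene; these reactions all pair a nitrile ylide with a 1,1-disubstituted alkene or a monosubstituted alkene; where a reaction has more than one path, the card counts the one that bonds the substituted carbon of the alkene to the nitrile carbon of the dipole. Energies are electronic energies at ωB97M-V/def2-TZVP//B3LYP-D3(BJ)/def2-SVP in the gas phase; a barrier counts from the separated molecules. 4.7 kcal/mol is the card's median barrier, and 0.2 kcal/mol to 10.2 kcal/mol holds eight of ten of its barriers. With each member left out in turn, the median of the others misses its barrier by 3.7 kcal/mol on the mean and comes within two kcal/mol for 22% of them. The estimate for this reaction is 4.6 kcal/mol: the median of the members beside it. This reaction's barrier from the calculation itself is 9.8 kcal/mol. That lies inside the span of the card's middle eight tenths. At 5.2 kcal/mol too low, the estimate's miss is larger than the card's mean error of 3.7 kcal/mol. At the saddle point, C9-C7 spans 2.39 Å to 2.56 Å over the card's middle eight tenths, is estimated at 2.48 Å and calculated at 2.35 Å; C1-C6 spans 2.36 Å to 2.51 Å over the card's middle eight tenths, is estimated at 2.44 Å and calculated at 2.49 Å. Which of the two forming bonds is the longer, the estimate has wrong: it says C9-C7, the calculation C1-C6.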